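`C[c:9]1[n:5][cH:11][cH:6][n:10][n:1]1.C[C:8](C(F)(F)F)=[CH2:7]>>C[C@:9]12[N:5]=[CH:11][C@H:6]([N:10]=[N:1]1)[CH2:7][C@@:8]2(C)C(F)(F)F`

`C[c:9]1[n:5][cH:11][cH:6][n:10][n:1]1.C[C:8](C)=[CH2:7]>>C[C@:9]12[N:5]=[CH:11][C@H:6]([N:10]=[N:1]1)[CH2:7][C:8]2(C)C`

The pair shown is made of two reactions of a single class: each time, from left to right as drawn, a Diels-Alder reaction of an azine with an alkene or allene.

The single change between the two structures is one group on C8: a trifluoromethyl group in the trifluoromethyl member, a methyl group in the methyl member. On the left-hand side of each reaction stand two molecules. One is the same in both members: a six-membered ring of three nitrogen and three carbon atoms, with a methyl group on one carbon. The other is an alkene with the double bond C8-C7; C7 is a methylene end, and C8 bears the varied group and a methyl group. On the right-hand side stands one bicyclic molecule. Two bonds form, C9-C8 and C6-C7, and they make C9 and C6 bridgeheads joined by three bridges of two atoms each: N5-C11, N1-N10 and C8-C7. No bond is gone outright. C8-C7 drops to a single bond, and so do C9-N1, C9-N5, N10-C6 and C11-C6. N1-N10 rises to a double bond, and N5-C11 rises to a double bond. The varied group stands directly on C8 on each side, an atom whose bonds change: on the left at one end of the alkene double bond, on the right on a carbon of the new bond C9-C8.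

The structures of reactants and products were optimised once, at B3LYP-D3(BJ)/def2-SVP, and both levels use them; a difference of 1.0 kcal/mol or less is too close to call; above that, the lower reaction energy is the more negative or less positive one; only the level changes; the reaction energies stay electronic and in the gas phase; either member's reaction energy is a difference between the separate, relaxed molecules of the two sides: right-hand side less left-hand side. Taken at M06-2X/def2-TZVP, the reaction energy is -11.7 kcal/mol in the trifluoromethyl member's case and -12.8 kcal/mol in the methyl member's; the two differ by 1.1 kcal/mol, with the methyl member the lower. At ωB97M-V/def2-TZVP the trifluoromethyl member shows a reaction energy of -14.7 kcal/mol, the methyl member one of -15.6 kcal/mol: too close to call, the difference being 0.9 kcal/mol. Subtracting the trifluoromethyl member's reaction energy from the methyl member's gives the energy of a formal exchange: the methyl member's reaction forwards, the trifluoromethyl member's backwards. On going from M06-2X/def2-TZVP to ωB97M-V/def2-TZVP the reaction energy of the trifluoromethyl member shifts by -3.0 kcal/mol, the one of the methyl member by -2.8 kcal/mol; the difference reads -1.1 kcal/mol at M06-2X/def2-TZVP and -0.9 kcal/mol at ωB97M-V/def2-TZVP and so changes by 0.2 kcal/mol. For 319 counted pairs from 277 reactions of the class, this change of level shifts a reaction energy by 2.9 kcal/mol and the difference within a pair by 0.3 kcal/mol, median sizes; in eight pairs out of ten the difference changes by at most 0.7 kcal/mol; 234 pairs can be ranked at M06-2X/def2-TZVP, and at ωB97M-V/def2-TZVP the ranking is unchanged in 206, reversed in none and lost, as too close, in 28; the pairs counted for the class include this pair. On a further pair from this class, take the difference as it stands at M06-2X/def2-TZVP and use that value at ωB97M-V/def2-TZVP: eight pairs out of ten stay within 0.7 kcal/mol; of the 234 ranked pairs the ranking survives in 206; one reaction energy alone shifts by 2.9 kcal/mol in the median, at least double the 0.3 kcal/mol of a difference; agreement between the two settings is counted; the accuracy of either level is a separate matter. Held against that rule, this pair's difference changes by 0.2 kcal/mol, within the rule's 0.7 kcal/mol; the ranking that can be given at M06-2X/def2-TZVP, with the methyl member lower, is too close to call at ωB97M-V/def2-TZVP.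

How often such an estimate holds was counted on some computed cases of the class; for further cases it may hold less often.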